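`C=C[N:6]=[N+:3]=[N-:8].COC(=O)OC[C:5]#[CH:2]>>C=C[n:6]1[n:3][n:8][cH:2][c:5]1COC(=O)OC`

`C[N:6]=[N+:3]=[N-:8].COC(=O)OC[C:5]#[CH:2]>>COC(=O)OC[c:5]1[n:6](C)[n:3][n:8][cH:2]1`

One class holds both reactions shown: taken from left to right as drawn, either one is a 1,3-dipolar cycloaddition of an azide to an alkyne.

Both members have the same alkyne on the left-hand side, `[CH:2]#[C:5]COC(=O)OC`: its terminal carbon C2 bears hydrogen, and its inner carbon C5 bears a methylene group linked through oxygen to a methyl carbonate group. Beside it stands an organic azide with the chain N6, N3, N8: vinyl azide, `C=C[N:6]=[N+:3]=[N-:8]`, in the vinyl member, and methyl azide, `C[N:6]=[N+:3]=[N-:8]`, in the methyl member. The right-hand side of each member is one molecule, `C=C[n:6]1[n:3][n:8][cH:2][c:5]1COC(=O)OC` for the vinyl member and `COC(=O)OC[c:5]1[cH:2][n:8][n:3][n:6]1C` for the methyl member, built on a five-membered triazole ring. In both members the right-hand side has two bonds that the left-hand side lacks, N6-C5 and N8-C2, and these close the ring of N6, N3, N8, C2 and C5. The triple bond C5-C2 is gone; on the right-hand side those atoms are joined by a ring bond. One group differs between the members: the vinyl group in the vinyl member, the methyl group in the methyl member. It stands on N6 on both sides, an atom whose bonds change: on the azide end on the left-hand side, and on the ring nitrogen that holds N6-C5 on the right-hand side.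

Neither the level nor the medium changes: each number is a reaction energy at B3LYP-D3(BJ)/def2-SVP in the gas phase; structures are not part of the comparison: reactants and products are those of B3LYP-D3(BJ)/def2-SVP, and so are the harmonic frequencies; a reaction energy is, for both members, the difference between the separate, relaxed molecules of the two sides, left-hand side subtracted from right-hand side; two reaction energies within 1.0 kcal/mol of each other are too close to call; otherwise the more negative one is named as the lower; the conditions behind a free energy are an ideal gas at 1 atm for each molecule, and 298.15 K; a product that is one molecule has less free motion than the two reactants had, and only the free energy counts that loss of entropy.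

Taken in electronic energy, the reaction energy is -74.8 kcal/mol in the vinyl member's case and -79.1 kcal/mol in the methyl member's; the methyl member's reaction energy is the lower of the two, by 4.3 kcal/mol.

In free energy the vinyl member shows a reaction energy of -55.6 kcal/mol, the methyl member one of -59.7 kcal/mol: a difference of 4.1 kcal/mol, and the methyl member lies lower.

Run the methyl member's reaction forwards and the vinyl member's backwards, on paper: the energy of that exchange is the methyl member's reaction energy less the vinyl member's.

From electronic energy to free energy, +19.2 kcal/mol is the shift of the vinyl member's reaction energy and +19.4 kcal/mol that of the methyl member's; the difference reads -4.3 kcal/mol in electronic energy and -4.1 kcal/mol in free energy and so changes by 0.2 kcal/mol.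

For 420 pairs from 327 reactions of the class, a reaction energy shifts by 18.2 kcal/mol in the median, a difference by 0.4 kcal/mol (sizes only); eight in ten differences change by 0.8 kcal/mol at most; 264 pairs can be ranked in electronic energy, and in free energy the ranking is unchanged in 225, reversed in none and lost, as too close, in 39; this pair is part of that count.

Looking ahead to the next pair of this class, the difference in electronic energy is kept as the estimate in free energy, with 0.8 kcal/mol either way covering eight cases out of ten; the lower member stays the lower in 225 of 264 pairs that can be ranked; the 0.4 kcal/mol of a difference compares with 18.2 kcal/mol for a reaction energy on its own: at least double; whether the harmonic treatment is right in itself, these counts do not say.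

Carried over unchanged, this pair's difference would be off by 0.2 kcal/mol, within the 0.8 kcal/mol allowed; and the methyl member keeps the lower reaction energy from electronic energy to free energy.

How often such an estimate holds was counted on some computed cases of the class; for further cases it may hold less often.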